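`c1cc(-c2cc[c:2]([N:4]=[N+:5]=[N-:3])[n:9]c2)ccn1`

I start with what is drawn. An azide group sits on C2 of a pyridine ring. Its attached nitrogen is N4, its middle nitrogen is N5 and its terminal nitrogen is N3. The ring nitrogen N9 is bonded directly to C2, right next to the azide group. A second pyridine ring hangs on the carbon across the ring from C2.

The step as drawn is `c1cc(-c2cc[c:2]([N:4]=[N+:5]=[N-:3])[n:9]c2)ccn1>>c1cc(-c2cc[c:2]3[n:4][n:5][n:3][n:9]3c2)ccn1`.

As drawn, from left to right, this step is an azide-tetrazole ring closure.

N9-N3 is the bond that forms, so a five-membered ring closes through C2, N4, N5, N3 and N9.

How hard should that be? The forecaster reasoned that the cost would lie in bending the azide group toward N9. It thought that N9 would give up part of its ring character on becoming a bridgehead nitrogen. The forecaster assumed that the lowest reactant minimum would have N3 turned away from N9, and that a rotational cost would be folded into the barrier. On the balance of the step, the new sigma bond and new ring would be set against the lost azide delocalization and what the forecaster mistook for a charged bridgehead nitrogen, though N9 has no formal charge in the closed form as drawn. The forecaster concluded that these terms would nearly cancel, and that the closed form would lie below the open one.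

Now I need energies. What follows is electronic energy at ωB97M-V/def2-TZVP on geometries from B3LYP-D3(BJ)/def2-SVP in the gas phase wherever nothing else is named, with each barrier counted from the reactant at its lowest located minimum.

The calculation gives a barrier in electronic energy above the reactant at its lowest located minimum at ωB97M-V/def2-TZVP//B3LYP-D3(BJ)/def2-SVP in the gas phase that comes to 20.4 kcal/mol.

The blind forecast of 24.0 kcal/mol for the barrier in electronic energy above the reactant at its lowest located minimum at ωB97M-V/def2-TZVP//B3LYP-D3(BJ)/def2-SVP in the gas phase came out 3.6 kcal/mol too high.

I move through the kinds of energy. Zero-point energy comes next, and I write down a barrier in electronic energy with zero-point energy above the reactant at its lowest located minimum at ωB97M-V/def2-TZVP//B3LYP-D3(BJ)/def2-SVP in the gas phase that comes to 19.8 kcal/mol. For enthalpy I have a barrier in enthalpy above the reactant at its lowest located minimum at ωB97M-V/def2-TZVP//B3LYP-D3(BJ)/def2-SVP in the gas phase that comes to 19.2 kcal/mol. Free energy is my next stop, with a barrier in free energy (harmonic, 1 atm) above the reactant at its lowest located minimum at ωB97M-V/def2-TZVP//B3LYP-D3(BJ)/def2-SVP in the gas phase that comes to 20.7 kcal/mol.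

The treatment of low modes after Grimme places each vibration's entropy between that of a harmonic oscillator and that of a free rotor, the softer the vibration the closer to the rotor, while zero-point energy and enthalpy stay harmonic. That treatment gives a barrier in free energy (low modes after Grimme, 1 atm) above the reactant at its lowest located minimum at ωB97M-V/def2-TZVP//B3LYP-D3(BJ)/def2-SVP in the gas phase that comes to 20.5 kcal/mol.

I switch the standard state now. The harmonic treatment yields a barrier in free energy (harmonic, 1 M) above the reactant at its lowest located minimum at ωB97M-V/def2-TZVP//B3LYP-D3(BJ)/def2-SVP in the gas phase that comes to 20.7 kcal/mol. The low-mode treatment yields a barrier in free energy (low modes after Grimme, 1 M) above the reactant at its lowest located minimum at ωB97M-V/def2-TZVP//B3LYP-D3(BJ)/def2-SVP in the gas phase that comes to 20.5 kcal/mol.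

Next I keep the geometries and change the level. The barrier in electronic energy above the reactant at its lowest located minimum in the gas phase, always with the saddle point and the minima on both sides as optimised at B3LYP-D3(BJ)/def2-SVP, comes to 20.9 kcal/mol at B3LYP-D3(BJ)/def2-SVP, 18.1 kcal/mol at B3LYP-D3(BJ)/6-31G(d), 21.1 kcal/mol at PBE0-D3(BJ)/def2-SVP, 20.2 kcal/mol at PBE0-D3(BJ)/def2-TZVP and 20.4 kcal/mol at ωB97M-V/def2-TZVP.

I take the shifts one at a time. Set against B3LYP-D3(BJ)/def2-SVP, B3LYP-D3(BJ)/6-31G(d)//B3LYP-D3(BJ)/def2-SVP lowers the barrier, counted from the reactant at its lowest located minimum, by 2.8 kcal/mol, both in electronic energy in the gas phase. Set against B3LYP-D3(BJ)/def2-SVP, PBE0-D3(BJ)/def2-SVP//B3LYP-D3(BJ)/def2-SVP moves the barrier, counted from the reactant at its lowest located minimum, by 0.2 kcal/mol, which counts as about the same, both in electronic energy in the gas phase. Set against B3LYP-D3(BJ)/def2-SVP, PBE0-D3(BJ)/def2-TZVP//B3LYP-D3(BJ)/def2-SVP moves the barrier, counted from the reactant at its lowest located minimum, by 0.6 kcal/mol, which counts as about the same, both in electronic energy in the gas phase.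

Two solvents remain, each in two continuum models. Going from the gas phase to a conductor-like polarizable continuum model of toluene at B3LYP-D3(BJ)/def2-SVP, in electronic energy, moves the barrier, counted from the reactant at its lowest located minimum, by 0.7 kcal/mol, which counts as about the same. Going from the gas phase to the SMD (solvation model based on density) continuum model of toluene at B3LYP-D3(BJ)/def2-SVP, in electronic energy, lowers the barrier, counted from the reactant at its lowest located minimum, by 1.4 kcal/mol. Going from the gas phase to a conductor-like polarizable continuum model of acetonitrile at B3LYP-D3(BJ)/def2-SVP, in electronic energy, lowers the barrier, counted from the reactant at its lowest located minimum, by 1.5 kcal/mol. Going from the gas phase to the SMD (solvation model based on density) continuum model of acetonitrile at B3LYP-D3(BJ)/def2-SVP, in electronic energy, lowers the barrier, counted from the reactant at its lowest located minimum, by 2.3 kcal/mol.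

Where does the step lead?

I find a reaction energy of -3.6 kcal/mol in electronic energy between the minima at the two ends of the path at ωB97M-V/def2-TZVP//B3LYP-D3(BJ)/def2-SVP in the gas phase.

The calculation has a reaction energy of -3.7 kcal/mol in electronic energy between the separate, relaxed molecules of the two sides at ωB97M-V/def2-TZVP//B3LYP-D3(BJ)/def2-SVP in the gas phase.

I also note a reaction energy of 2.3 kcal/mol in electronic energy between the minima at the two ends of the path at B3LYP-D3(BJ)/def2-SVP in the gas phase.

The blind forecast of -3.0 kcal/mol for the reaction energy in electronic energy between the separate, relaxed molecules of the two sides at ωB97M-V/def2-TZVP//B3LYP-D3(BJ)/def2-SVP in the gas phase came out 0.7 kcal/mol too high, which counts as a hit.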